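What could the forecaster see? The structures and the list of bonds that change, and nothing else; every number of the calculation stayed hidden from it. Let us put the same drawing on the board: `CC(=O)N(C)[C@@H]1C[C@@H:3]2[C:4](=O)[O:9][C@H:1]1[CH:2]=[CH:5]2>>O=[C:4]=[O:9].CC(=O)N(C)[C@@H]1C[CH:3]=[CH:5][CH:2]=[CH:1]1`.

The step drawn here, read from left to right, is a retro-Diels-Alder loss of carbon dioxide from the bicyclic adduct of a 2-pyrone and an alkene.

We read the left side slowly. C1 and C3 are the bridgeheads of the bicycle, and three bridges join them. One bridge is the lactone, C4 and O9. One is the alkene, C2 and C5. The third is a methylene and the ring carbon that bears the amide nitrogen, and that carbon is joined to C1. Two bonds break, C3-C4 and C1-O9. C4 and O9 leave as carbon dioxide, and O9-C4 rises to a double bond. In the six-membered ring that remains, C3-C5 and C2-C1 rise to double bonds and C5-C2 drops to a single bond.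

From this the forecaster reasoned that losing carbon dioxide from a bridged lactone of this kind would need moderate heating, and it inferred its barrier from that. It reasoned that releasing so stable a small molecule and forming a conjugated diene should make the step strongly exergonic, and it concluded that the transition state would be early. The forecaster expected the neighbouring alkene to assist the stretching of both breaking bonds. It reasoned that the carbon-oxygen bond would stretch the more easily, and it guessed a length for each of the two bonds at the transition state.

Now we turn to the calculation. The path has a single stage. The saddle point carries a single imaginary frequency of 466i cm-1.

Take the carbon-carbon bond. The optimised structures have C3-C4 at 1.53 Å at the reactant end of the path, and then C3-C4 at 1.76 Å at the transition state. The forecast of 2.20 Å for C3-C4 was 0.44 Å too long.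

Next comes the bond to oxygen. Here the calculation has C1-O9 at 1.45 Å at the reactant end of the path, and then C1-O9 at 2.26 Å at the transition state. As for this distance, the forecast of 2.05 Å for C1-O9 was 0.21 Å too short.

How is the motion over the saddle shared out? Of the stretching of the two breaking bonds in the imaginary mode, C3-C4 makes up 62%.

We turn to the bonding: bond orders are Wiberg bond orders in the IAO basis and charges are IAO charges, at B3LYP-D3(BJ)/def2-SVP. The saddle point shows a bond order of 0.61 for C3-C4 at the transition state and a bond order of 0.24 for C1-O9. Around the ring we find a bond order of 1.25 for C3-C5, a bond order of 1.44 for C2-C1 and a bond order of 1.45 for C5-C2. In the departing fragment there is a bond order of 1.49 for O9-C4.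

What about the charges on the two departing atoms? For the oxygen we have O9 with a charge of -0.35 e at the reactant end of the path, and then O9 with a charge of -0.47 e at the transition state. For its carbon partner we have C4 with a charge of 0.51 e at the reactant end of the path, and then C4 with a charge of 0.53 e at the transition state.

Now we set each breaking bond on its own scale, from one end of the path to the other. C3-C4 stands at 35% of its change in bond order, and C1-O9 stands at 73% of its change in bond order. The two breaking bonds have made 54% of their change in bond order on average. The blind forecast that the transition state would be early does not hold: the saddle point is central.

That leaves the energies, and we fix their convention on the board. Unless something else is named, an energy here is a free energy (harmonic, 1 M) at ωB97X-D/def2-SVP on geometries from B3LYP-D3(BJ)/def2-SVP in the gas phase, and a barrier is counted from the reactant at its lowest located minimum. The step as a whole comes with a reaction energy in free energy (harmonic, 1 M) between the separate, relaxed molecules of the two sides at ωB97X-D/def2-SVP//B3LYP-D3(BJ)/def2-SVP in the gas phase that comes to -14.6 kcal/mol. The price of reaching the saddle point is a barrier in free energy (harmonic, 1 M) above the reactant at its lowest located minimum at ωB97X-D/def2-SVP//B3LYP-D3(BJ)/def2-SVP in the gas phase that comes to 36.4 kcal/mol. The blind forecast of 29.0 kcal/mol for the barrier in free energy (harmonic, 1 M) above the reactant at its lowest located minimum at ωB97X-D/def2-SVP//B3LYP-D3(BJ)/def2-SVP in the gas phase was 7.4 kcal/mol too low.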